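A methoxy group and a hydroxyl group sit on neighbouring carbons in `C[O:5][C:1](C)(C)[C@H:3](C)[OH:9]`, and the product drawn for this one-molecule step is `C[O:5][C@H:3](C)[C:1](C)(C)[OH:9]`.

The steps of one class all share one pattern of changing bonds between the same elements; in this step two carbon-oxygen bonds form and two carbon-oxygen bonds break; the members are steps that start from one molecule, taken from two public data sets and computed anew. The class takes in which changing bonds share an atom and leaves out all else in a structure; in size the members go up to 9 non-hydrogen atoms.

The starting material is an open-chain ether alcohol with no ring, no double bond and no formal charge. C1 is a tertiary carbon: it carries two methyl groups, the ether oxygen O5 and its neighbour C3. C3 is the stereocentre and carries one hydrogen, one methyl group and the hydroxyl oxygen O9. O5 bears the methyl group of the ether, and O9 bears its hydrogen. Each oxygen has to give up one of these two carbons and take the other. C1-O5 breaks and C3-O9 breaks; C1-O9 forms and C3-O5 forms, all in the same step. At the saddle point the reacting atoms C1, O5, C3 and O9 form a ring of four atoms. The product is an isomer of the starting material: C1 now bears the hydroxyl group, which makes it a tertiary alcohol carbon, and C3 now bears the methoxy group.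

Gas phase, electronic energies, barriers from the minimum at the reactant end of the path; the geometries come from B3LYP-D3(BJ)/def2-SVP. The barrier of this step: 87.7 kcal/mol at M06-2X/def2-TZVP; 81.1 kcal/mol at ωB97M-V/def2-TZVP; the move, -6.6 kcal/mol. For that change the class's median is -5.4 kcal/mol over 127 steps computed alike; eight of ten lie between -6.3 kcal/mol and -3.8 kcal/mol; this step lies under the lower end of that span. For a next step computed alike expect the barrier at ωB97M-V/def2-TZVP within 1.6 kcal/mol of its barrier at M06-2X/def2-TZVP plus the class's median: of the steps counted, eight of ten or more bear that out. If nothing is added, this step's barrier at M06-2X/def2-TZVP is 6.6 kcal/mol off the one at ωB97M-V/def2-TZVP; the sum with the median, 82.3 kcal/mol, is 1.2 kcal/mol off, within the allowance; that allowance is the span's longer side from the median: a step can lie beyond the end nearer the median and within the allowance. This step is itself among the 127 steps counted.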